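`C[CH:3]=[N+:9]=[N-:8].C/[N:6]=[CH:7]/CCC#N`

The ring of atoms in which the bonds change has five members at the saddle point, C3, N9, N8, N6 and C7, and it belongs to this reaction: `C[CH:3]=[N+:9]=[N-:8].C/[N:6]=[CH:7]/CCC#N>>C[C@@H:3]1[N:9]=[N:8][N:6](C)[C@H:7]1CCC#N`.

As drawn, from left to right, this step is a 1,3-dipolar cycloaddition of a diazo compound to an imine.

Partners, for my own later use. The diazo compound is `C[CH:3]=[N+:9]=[N-:8]`: a chain of C3, N9 and N8, with N9 in the middle carrying the formal plus charge and N8 at the terminus carrying the formal minus charge. C3 holds one hydrogen and one methyl group, and it is double-bonded to N9. N9-N8 is drawn as a double bond here. The imine is `C/[N:6]=[CH:7]/CCC#N`, and its double bond runs between N6 and C7. N6 bears a methyl group. C7 bears one hydrogen and a side chain of two methylene groups ending in a cyano group. None of the side-chain atoms is among the reacting atoms.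

Now the bookkeeping. Two bonds form. C3-C7 is a new bond that joins the carbon end of the diazo compound to the imine carbon. N8-N6 is a new bond that joins the terminal nitrogen to the imine nitrogen. C3-N9 drops to a single bond, and C7-N6 drops to a single bond. N9-N8 is drawn double again in the product, so the drawings show the same bond type on both sides.

The product is `C[C@@H:3]1[N:9]=[N:8][N:6](C)[C@H:7]1CCC#N`, and it carries no formal charges. Walking round its ring: C3 is bonded to N9, N9 to N8, N8 to N6, N6 to C7, and C7 back to C3. The ring holds three nitrogens in a row and two carbons. N9 and N8 carry no groups at all. The methyl group on C3 and the side chain on C7 stand on neighbouring ring carbons, and the methyl group on N6 stands right next to that side chain. C3 and C7 each keep one hydrogen, and both are stereocentres as drawn.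

A bond's progress is the share made of its change in Wiberg bond order from end to end of the path; the energies, electronic, in the gas phase, at B3LYP-D3(BJ)/def2-SVP, count from the complex of the two partners.

18.4 kcal/mol is the barrier, -22.4 kcal/mol the reaction energy.

At the saddle point C3-C7 measures 2.09 Å (bond order 0.43) and N8-N6 measures 2.24 Å (bond order 0.29).

35%: so far, on the mean, the two forming bonds have come at the saddle point; over 53 steps of the class, computed alike, the median is 37%, and the middle eight tenths run from 33% to 41%: this step lies inside that span.

Halved at the median of their reaction energies, -14.6 kcal/mol, these steps show a median of 34% at the saddle points of the more downhill half and of 40% in the other half: in this class the bonds have come less far at the saddle points of the more downhill steps; this step is of the more downhill half.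

Beside two other classes computed alike, from the most downhill on, each with its median reaction energy and the median of how far the bonds have come at its saddle points: 64 steps of the kind a 1,3-dipolar cycloaddition of a nitrile oxide to a thiocarbonyl group: -35.4 kcal/mol, 23%; this step's own class, 53 steps: -14.6 kcal/mol, 37%; 76 steps of the kind a 1,3-dipolar cycloaddition of nitrous oxide to an alkene: +0.9 kcal/mol, 42%.

Over the steps of this step's class the bond in C3-C7's place is the further along at the saddle point in 60 of every 100, the one in N8-N6's place in 0; in 40 the two are level or no call can be made; in this step C3-C7 is the further along.

Within 4 points of the median of this step's class: there lie eight of ten or more of its steps, and so much a next step of the class has to allow for; less far the more downhill that next step is. At the more reliable ωB97M-V/def2-TZVP the median reaction energy for the 1,3-dipolar cycloaddition of a nitrile oxide to a thiocarbonyl group would be about -45 kcal/mol in place of -35.4 kcal/mol. At ωB97M-V/def2-TZVP the median reaction energy for the 1,3-dipolar cycloaddition of nitrous oxide to an alkene would be about -5 kcal/mol in place of +0.9 kcal/mol, so over half of the steps counted for it are downhill, not uphill.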